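The forecaster could see the two structures, the bonds that change, the level and the medium, and it saw no number from the calculation. The step as drawn is `[N-:7]=[N+:4]=[O:8].C1CC[C:9](C2OCCO2)=[CH:2]C1>>C1CC[C@:9]2(C3OCCO3)[O:8][N:4]=[N:7][C@@H:2]2C1`. As drawn, from left to right, this step is a 1,3-dipolar cycloaddition of nitrous oxide to an alkene. Partner A is `[N-:7]=[N+:4]=[O:8]`, which bears N4, N7 and O8, and partner B is `[CH:2]1=[C:9](C2OCCO2)CCCC1`, which bears C2 and C9.

What do the drawn structures settle? Partner A is a chain of three atoms, with N7 and O8 at its two ends and N4 in the middle. Partner B is a six-membered carbon ring with a double bond between C2 and C9. C9 also carries a five-membered ring holding two oxygen atoms, and C2 carries a hydrogen. Two bonds form, O8-C9 and N7-C2. The product holds a new five-membered ring made of O8, N4, N7, C2 and C9, and it shares the C2-C9 edge with the six-membered carbon ring. C9-C2 and O8-N4 each drop to a single bond.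

How high should the barrier be? The forecaster reasoned that partner A would be a reluctant partner. Bending it toward the shape it needs in the ring would cost energy before any bonding paid that back. The forecaster expected this distortion to drive the height of the barrier above the complex.

Which forming bond should be the shorter one at the saddle point? The forecaster reasoned that N7 would be the more nucleophilic end of partner A, but was probably mistaken, as in nitrous oxide that end is usually taken to be the oxygen. It expected N7-C2 to be further formed than O8-C9 at the transition state. An uneven saddle point should result, with the oxygen-carbon distance the longer of the two.

And where on the path should the saddle point lie? The forecaster expected moderate exothermicity and the bond formation already present to place it roughly midway between the two ends.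

Where do the two forming bonds stand in the calculation? The optimised structure has N7-C2 at 2.00 Å at the transition state. The forecast of 2.05 Å for N7-C2 was 0.05 Å too long, which counts as a hit. At the oxygen end of partner A, the structure has O8-C9 at 2.09 Å. The forecast of 2.40 Å for O8-C9 was 0.31 Å too long. For scale, the path ends with N7-C2 at 1.48 Å at the product end of the path and O8-C9 at 1.44 Å.

What motion carries the structure across the saddle point? The optimised saddle point has a single imaginary frequency of 453i cm-1, and of the stretching of the two forming bonds in the imaginary mode, N7-C2 makes up 59%. The remaining share is stated just as plainly: of the stretching of the two forming bonds in the imaginary mode, O8-C9 makes up 41%.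

The next question needs a measure: by bond order is meant the Wiberg bond order in the IAO basis, by charge the IAO charge, at B3LYP-D3(BJ)/def2-SVP. How far has each bond come at the saddle point? For the forming bonds the structure has N7-C2 with a bond order of 0.45 at the transition state and O8-C9 with a bond order of 0.31. Among the bonds already present in the partners, it has O8-N4 with a bond order of 1.37, C9-C2 with a bond order of 1.42 and N7-N4 with a bond order of 2.08. N7-C2 has covered 47% of the way to its product bond order, and O8-C9 has covered 34% of the way to its product bond order. On average the two forming bonds stand at 41% of their change in bond order. Along the path the bonds change in one stage. The blind forecast that the transition state would be central holds: this is a central transition state.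

From here on energies enter, and the level is ωB97M-V/def2-TZVP//B3LYP-D3(BJ)/def2-SVP in the gas phase, the energies are given in electronic energy and a barrier is counted from the complex of the two partners, unless something else is named.

Which way does charge pass between the partners? The frontier orbitals include the HOMO of partner B at -6.6 eV at B3LYP-D3(BJ)/def2-SVP and the LUMO of partner A at -0.5 eV at B3LYP-D3(BJ)/def2-SVP. The gap from the HOMO of partner B to the LUMO of partner A at B3LYP-D3(BJ)/def2-SVP, 6.1 eV, is smaller than the gap from the HOMO of partner A to the LUMO of partner B at B3LYP-D3(BJ)/def2-SVP, 9.7 eV. Partner B has given up 0.19 e of charge at the transition state, and partner A has taken up 0.19 e of charge at the transition state.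

What does it cost to bring the two partners into their saddle-point shapes? The electronic distortion energy of partner A at B3LYP-D3(BJ)/def2-SVP in the gas phase, 36.7 kcal/mol, is larger than that of partner B, 11.4 kcal/mol. Against that cost stands an electronic interaction energy of -24.5 kcal/mol between the two distorted partners at the transition state at B3LYP-D3(BJ)/def2-SVP in the gas phase. The 36.7 kcal/mol of electronic energy to distort partner A, the 11.4 kcal/mol of electronic energy to distort partner B and the electronic interaction energy of -24.5 kcal/mol between them add up to the barrier of 23.6 kcal/mol in electronic energy above the separated molecules at B3LYP-D3(BJ)/def2-SVP in the gas phase.

What remains is the height of the step and the energy of its two ends. The ring closes with a -9.3 kcal/mol reaction energy in electronic energy between the minima at the two ends of the path at ωB97M-V/def2-TZVP//B3LYP-D3(BJ)/def2-SVP in the gas phase. To get there the partners face a 33.2 kcal/mol barrier in electronic energy above the complex of the two partners at ωB97M-V/def2-TZVP//B3LYP-D3(BJ)/def2-SVP in the gas phase. The blind forecast of 31.0 kcal/mol for the barrier in electronic energy above the complex of the two partners at ωB97M-V/def2-TZVP//B3LYP-D3(BJ)/def2-SVP in the gas phase was 2.2 kcal/mol too low.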